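The forecaster's first thought on seeing `c1ccc(c2OCCOc21)N1CCN(CC1)CC[C@H:8]1[c:6]2c(C1)cc(c(OC)c2)OC.c1cccc2c1C(=O)[N:7](C2=O)[O:3]>>C1N(c2c3OCCOc3ccc2)CCN(CC[C:8]2Cc3cc(c(OC)c[c:6]32)OC)C1.C1([N:7](C(=O)c2c1cccc2)[OH:3])=O` was that the oxygen-hydrogen bond of the product should be fairly strong. The forecaster was given the structures, the changing bonds, the method and what was asked, but no number. This is a hydrogen atom transfer to the phthalimide N-oxyl radical.

A tertiary benzylic carbon-hydrogen bond would normally be the weaker of the two, which should make the step somewhat downhill. The forecaster then turned to the four-membered ring that it saw around C8. Flattening C8 to a radical centre would cost energy in that ring, and the forecaster mistakenly thought that the ring should limit the overlap of the radical with the arene, when in fact it keeps the radical's p orbital aligned with the π system. The forecaster concluded that this carbon-hydrogen bond should be stronger than in an open benzylic analogue, and it expected a step about level in energy or slightly uphill. The forecaster argued that the two methoxy groups should help a little. The forecaster assumed too that the two partners would have to give up some of their contacts at the saddle point. A transfer so close to level should have a transition state close to symmetric. It reasoned that the oxygen-hydrogen distance should be the shorter of the two there, because that bond should be shorter by nature.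

Now for the calculation. Barriers count from the partners' complex, in gas-phase electronic energy. Both energies and geometries were produced by a neural network potential named OrbMol v2. The potential approximates ωB97M-V/def2-TZVPD. Each electronic energy holds a correction from a small network taught on similar steps at the potential's target DFT level.

Beside the hydrogen that moves, the ring carbon C8 and its arene neighbour show C6-C8 of length 1.52 Å at the path's start, C6-C8 at 1.47 Å in the transition structure and C6-C8 at 1.42 Å at the product end. On the oxygen side, the radical's nitrogen-oxygen bond shows N7-O3 at 1.25 Å at the reactant end of the path, N7-O3 at 1.32 Å in the transition structure and N7-O3 at 1.36 Å at the end of the path.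

For the bond that breaks, the optimised structures have C8-H8 measuring 1.09 Å at the reactant end of the path and C8-H8 at 1.32 Å in the transition structure. The forecast of 1.32 Å for C8-H8 was right to the printed digit.

For the bond that forms, the saddle point has H8-O3 of length 1.25 Å in the transition structure. The guess of 1.20 Å for H8-O3 ended up 0.05 Å too short. The product side has H8-O3 of length 0.98 Å at the path's product end.

What remains is the height of the step. The step has a barrier that comes to 23.1 kcal/mol. The blind guess of 15.0 kcal/mol for the barrier turned out 8.1 kcal/mol too low. The start is one located arrangement of the partners, in one conformer, which need not be the lowest. Zero-point energy is not part of the electronic energies, while a hydrogen moves in this step.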